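Which way round does the bromoalkyne add across this dipole, and can the computed barriers tell the two orientations apart?

The starting materials are `CC(C)(C)[C:2]#[N+:3][CH2-:8]` and `C[C:1]#[C:9]Br`. The dipole has two carbon termini with N3 between them: C2, which carries the tert-butyl group, and C8, a plain methylene carbon drawn with the negative charge. The alkyne also has two different carbons: C1 bears a methyl group and C9 bears the bromine. Either carbon of the alkyne can meet either terminus of the dipole, and each pairing closes a five-membered ring.

In one orientation the bromine-bearing carbon goes to the methylene carbon: C2-C1 forms and C8-C9 forms, giving `C[C:1]1=[C:9](Br)[CH2:8][N:3]=[C:2]1C(C)(C)C`. In the other orientation the bromine-bearing carbon goes to the tert-butyl-bearing carbon: C2-C9 forms and C8-C1 forms, giving `CC1=C(Br)C(C(C)(C)C)=NC1`. The two products are isomers. They differ in whether bromine or methyl stands next to the carbon that holds the tert-butyl group.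

Three things are open. How close have the partners come at each transition state? Does one new bond run ahead of the other? How high is each barrier?

Start with the path that puts bromine next to the methylene group. In its optimised saddle point, C2-C1 at the transition state of the bromo-bearing carbon at unsubstituted carbon path, 2.59 Å, is longer than C8-C9, 2.46 Å. A distance alone does not say how far a bond has come, and a word on definitions is needed here: bond orders are Wiberg bond orders in the IAO basis and charges are IAO charges, at B3LYP-D3(BJ)/def2-SVP. By that measure, at the transition state of the bromo-bearing carbon at unsubstituted carbon path, C8-C9 and C2-C1 are about equally far along.

Now the path that puts bromine next to the tert-butyl-bearing carbon. Here C8-C1 at the transition state of the bromo-bearing carbon at substituted carbon path, 2.62 Å, is longer than C2-C9, 2.47 Å. As for progress, C2-C9 and C8-C1 are about equally far along at the transition state of the bromo-bearing carbon at substituted carbon path. On the position of the saddle points along the way from reactants to ring, the transition state is early in both paths.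

Do the charges on the two dipole carbons tell the two orientations apart? For the methylene carbon, the charge on C8 at the transition state of the bromo-bearing carbon at substituted carbon path, -0.27 e, is more negative than that at the transition state of the bromo-bearing carbon at unsubstituted carbon path, -0.23 e. For the carbon that holds the tert-butyl group, the charge on C2 at the transition state of the bromo-bearing carbon at unsubstituted carbon path, 0.01 e, is more negative than that at the transition state of the bromo-bearing carbon at substituted carbon path, 0.05 e. On the alkyne side, the calculation assigns a charge of -0.24 e on C9 at the transition state of the bromo-bearing carbon at unsubstituted carbon path and a charge of -0.05 e on C1. The other orientation shows a charge of -0.22 e on C9 at the transition state of the bromo-bearing carbon at substituted carbon path and a charge of -0.07 e on C1.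

Next come the energies, and their convention has to be fixed beforehand: what follows is electronic energy at ωB97M-V/def2-TZVP on geometries from B3LYP-D3(BJ)/def2-SVP in the gas phase wherever nothing else is named, with each barrier counted from the complex of the two partners. What does ring closure return in each case? According to the computed minima, the reaction energy in electronic energy between the minima at the two ends of the path at ωB97M-V/def2-TZVP//B3LYP-D3(BJ)/def2-SVP in the gas phase on the bromo-bearing carbon at substituted carbon path, -95.7 kcal/mol, and that on the bromo-bearing carbon at unsubstituted carbon path, -95.0 kcal/mol, are about the same.

And the barriers, which are what a chemist planning this cycloaddition wants to see side by side? From the common starting complex, the barrier in electronic energy above the complex of the two partners at ωB97M-V/def2-TZVP//B3LYP-D3(BJ)/def2-SVP in the gas phase on the bromo-bearing carbon at substituted carbon path, 13.9 kcal/mol, and that on the bromo-bearing carbon at unsubstituted carbon path, 14.0 kcal/mol, are about the same. The geometries' own level can be asked as well. There the one orientation has a barrier on the bromo-bearing carbon at unsubstituted carbon path of 12.7 kcal/mol in electronic energy above the complex of the two partners at B3LYP-D3(BJ)/def2-SVP in the gas phase. The other has a barrier on the bromo-bearing carbon at substituted carbon path of 12.0 kcal/mol in electronic energy above the complex of the two partners at B3LYP-D3(BJ)/def2-SVP in the gas phase.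

Back at the main level, the barrier in electronic energy above the complex of the two partners at ωB97M-V/def2-TZVP//B3LYP-D3(BJ)/def2-SVP in the gas phase of the bromo-bearing carbon at unsubstituted carbon path and that of the bromo-bearing carbon at substituted carbon path lie 0.1 kcal/mol apart, which counts as about the same. As a verdict on the opening question, the bromo-bearing carbon at substituted carbon path and the bromo-bearing carbon at unsubstituted carbon path lie too close to name a winner.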